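At the reactant end of the path, before any bond has started to change, the two molecules are as drawn on the left of this scheme: `C[CH:8]=[C:9]=O.C1COC(C[CH:1]=[O:5])O1>>C[C@@H:8]1[C:9](=O)[O:5][C@@H:1]1CC1OCCO1`. As drawn, from left to right, this step is a [2+2] cycloaddition of a ketene with a carbonyl compound to a beta-lactone.

Take the ketene `C[CH:8]=[C:9]=O` as it stands. C9 is its central carbon: it holds the ketene oxygen by a double bond, is double-bonded to C8 as well, and bears no hydrogen. C8 is the end carbon, and it bears one hydrogen and a methyl group. The other molecule is the aldehyde `C1COC(C[CH:1]=[O:5])O1`. C1 is the aldehyde carbon, double-bonded to O5, and it bears one hydrogen and a methylene group. That methylene group leads on to the acetal carbon of a five-membered ring holding two oxygen atoms, so the acetal stands one carbon away from C1.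

Now the changes, read off the two sides of the scheme. Two bonds form. C8-C1 is a new bond between the methyl-bearing end of the ketene and the aldehyde carbon. C9-O5 is a new bond between the central carbon of the ketene and the aldehyde oxygen. C8-C9 drops to a single bond. C1-O5 drops to a single bond as well. The outer carbon-oxygen double bond of the ketene stays as drawn and becomes the carbonyl group of the product.

The product is `C[C@@H:8]1[C:9](=O)[O:5][C@@H:1]1CC1OCCO1`. It carries a four-membered lactone ring. Read round that ring, the atoms are C8, C9, O5 and C1. C9 is now the carbonyl carbon of the lactone and O5 its ring oxygen. C8 keeps its methyl group and its hydrogen. C1 keeps its hydrogen and the methylene group with the acetal ring on it. The acetal ring comes through the step as drawn, and C8 and C1 are both drawn as stereocentres in the product.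

What remains to ask of the path is how far the two forming bonds have come at the saddle point, and where this step stands among its like.

Counted from the complex of the two partners, the energies are electronic, at B3LYP-D3(BJ)/def2-SVP in the gas phase; how far a bond has come is measured by the share made of its change in Wiberg bond order from end to end of the path. The barrier comes to 25.8 kcal/mol, the reaction energy to -27.9 kcal/mol. The saddle point in numbers: C8-C1 2.28 Å (bond order 0.31) and C9-O5 1.83 Å (bond order 0.40). At the saddle point the two forming bonds have come 35% of their way on the mean; its class, 342 steps computed alike, has a median of 34%, with eight of ten from 29% to 41%: this step lies inside that span. Of these steps the half with a reaction energy of -30.7 kcal/mol or under has its saddle points at a median of 32%, the other half at 36%: 4 points apart, the more downhill half the less far along, but step by step the tie is weak (a correlation of +0.33 between reaction energy and progress; under +0.50): in this class the two halves do not part clearly; this step is of the less downhill half. Its class beside two others computed alike, in the order of their median reaction energies; each gives that median and the median of how far the bonds have come at the saddle points: 46 steps of the kind a 1,3-dipolar cycloaddition of a nitrile ylide to an alkyne: -91.5 kcal/mol, 16%; this step's own class, 342 steps: -30.7 kcal/mol, 34%; 143 steps of the kind a [2+2] cycloreversion of a beta-lactone to a ketene and a carbonyl compound: +25.4 kcal/mol, 62%. Within 7 points of the median of this step's class: there lie eight of ten or more of its steps, and so much a next step of the class has to allow for.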